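`[CH2:2]=[S+:7][O-:6].C[C:5]#[C:9]C=O`

Five atoms make up the ring in which the bonds change: C2, S7 and O6 from one partner, C5 and C9 from the other. A sceptic asks to see the structures before anything else, so here is the reaction as drawn: `[CH2:2]=[S+:7][O-:6].C[C:5]#[C:9]C=O>>C[C:5]1=[C:9](C=O)[CH2:2][S:7][O:6]1`. The step drawn here, read from left to right, is a 1,3-dipolar cycloaddition of a sulfine (a thiocarbonyl oxide) to an alkyne.

Start with the left side. In the sulfine, C2 is a methylene carbon doubly bonded to S7. S7 carries the formal positive charge, and O6, singly bonded to S7, carries the formal negative charge. In the alkyne, C5 and C9 share the triple bond; C5 bears a methyl group and C9 bears a formyl group.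

Now check the right side, atom by atom. C2 is bonded to S7, S7 to O6, O6 to C5, C5 to C9, and C9 back to C2, so the drawn ring has five members. The methyl group stays on C5 and the formyl group stays on C9. Neither S7 nor O6 carries a formal charge any more.

Two bonds form, C2-C9 and O6-C5. C2-S7 drops to a single bond. C9-C5 is triple on the left and double on the right.

The drawing says nothing about the path between its two sides, and every claim on that path has to come from the calculation. Barriers are counted from the complex of the two partners; unless something else is named they are given in electronic energy, in the gas phase, at B3LYP-D3(BJ)/def2-SVP. The charges are IAO charges and the bond orders are of Wiberg's kind, in the IAO basis.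

Take C2 and C9, then O6 and C5: how far apart are they at the opening of the stretch? 1% into the stretch of the path in which the bonds change, the electronic energy at B3LYP-D3(BJ)/def2-SVP in the gas phase stands at 7.9 kcal/mol above the complex of the two partners; C2-C9 is 2.61 Å long (bond order 0.06), O6-C5 is 2.60 Å long (0.05).

Where does the transition state lie? The transition state comes at 33% of the stretch of the path in which the bonds change. Judged by how far the bond changes have come, the transition state is early.

And how high is it? The calculation gives a barrier of 16.5 kcal/mol in electronic energy above the complex of the two partners at B3LYP-D3(BJ)/def2-SVP in the gas phase, and right beside it stands a barrier of 24.2 kcal/mol in electronic energy above the complex of the two partners at ωB97M-V/def2-TZVP//B3LYP-D3(BJ)/def2-SVP in the gas phase.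

Do C2-C9 and O6-C5 change together, or one after the other? Along the path O6-C5 lags behind C2-C9. Along the path the bonds change in one stage.

Can that lag be pinned to a place on the path? C2-C9 is half changed at 41% of the stretch of the path in which the bonds change, and O6-C5 is half changed at 61% of that stretch.

Which of the two new bonds has come further at the saddle point itself? At the transition state, C2-C9 is further along than O6-C5.

What do C2-C9 and O6-C5 look like at the close of the stretch? 100% into the stretch of the path in which the bonds change, the electronic energy at B3LYP-D3(BJ)/def2-SVP in the gas phase stands at 48.3 kcal/mol below the complex of the two partners; C2-C9 is 1.53 Å long (bond order 0.98), O6-C5 is 1.43 Å long (1.04).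

At 100% of that stretch the path is not yet at its end: the energy there lies 16.5 kcal/mol above the minimum at the product end of the path. The step as drawn has a -64.8 kcal/mol reaction energy in electronic energy between the minima at the two ends of the path at B3LYP-D3(BJ)/def2-SVP in the gas phase. A basis as small as def2-SVP describes oxidised sulfur poorly. On the same geometries the more reliable ωB97M-V/def2-TZVP gives this step a reaction energy of -54.5 kcal/mol.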